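Look at the drawing first: `CS(=O)(=O)[N:2]=[N+:3]=[N-:4].CC[C:6]#[CH:9]>>CC[c:6]1[n:2](S(C)(=O)=O)[n:3][n:4][cH:9]1`. The methylsulfonyl group sits on N2 of the azide. On the alkyne, the ethyl group sits on C6 and a hydrogen sits on C9. Which bonds must appear? N2-C6 and N4-C9 form, so a five-membered ring closes, with the sulfonyl and ethyl groups on neighbouring ring atoms.

As drawn, from left to right, this step is a 1,3-dipolar cycloaddition of an azide to an alkyne.

What should these structures tell you about the climb? The forecaster reasoned that the sulfonyl group would make the azide a more electrophilic dipole, which should lower the barrier. It reasoned that the weakly donating ethyl group should help the same way. Against this, the sulfonyl and ethyl groups would stand side by side on N2 and C6. The forecaster thought that C9 would prefer to attack the sulfonyl-bearing nitrogen, which is probably mistaken, since an azide's electrophilic end is the terminal nitrogen, here N4. It concluded that this would be the less favourable of the two ring orientations, with a barrier somewhat above the most favourable thermal azide-alkyne case. And the energy of the whole step? The forecaster argued that trading two pi bonds for two sigma bonds and a triazole ring should make the step strongly downhill. It expected the contact between the sulfonyl and ethyl groups to temper that slightly.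

Now you need a convention: here the level is ωB97M-V/def2-TZVP//B3LYP-D3(BJ)/def2-SVP in the gas phase, energies are told in electronic energy and a barrier is measured from the separated molecules, save where something else is named. Start from the bare electronic energy, where the calculation finds an 18.5 kcal/mol barrier above the separated molecules, in electronic energy at ωB97M-V/def2-TZVP//B3LYP-D3(BJ)/def2-SVP in the gas phase. On the height of the climb, the blind forecast of 21.0 kcal/mol for the barrier in electronic energy above the separated molecules at ωB97M-V/def2-TZVP//B3LYP-D3(BJ)/def2-SVP in the gas phase proved 2.5 kcal/mol too high.

But which barrier do you mean? Take in the zero-point energy and you have a 19.2 kcal/mol barrier above the separated molecules, in electronic energy with zero-point energy at ωB97M-V/def2-TZVP//B3LYP-D3(BJ)/def2-SVP in the gas phase. For enthalpy, the figure is an 18.8 kcal/mol barrier above the separated molecules, in enthalpy at ωB97M-V/def2-TZVP//B3LYP-D3(BJ)/def2-SVP in the gas phase.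

The free energy of activation is the difference in Gibbs free energy between the transition state and the reactants at a given temperature and standard state. The harmonic treatment gives a 31.3 kcal/mol barrier above the separated molecules, in free energy (harmonic, 1 atm) at ωB97M-V/def2-TZVP//B3LYP-D3(BJ)/def2-SVP in the gas phase. Treat the low modes after Grimme and you reach a 32.0 kcal/mol barrier above the separated molecules, in free energy (low modes after Grimme, 1 atm) at ωB97M-V/def2-TZVP//B3LYP-D3(BJ)/def2-SVP in the gas phase. Change the standard state and you arrive at a 29.4 kcal/mol barrier above the separated molecules, in free energy (harmonic, 1 M) at ωB97M-V/def2-TZVP//B3LYP-D3(BJ)/def2-SVP in the gas phase. Its companion figure is a 30.1 kcal/mol barrier above the separated molecules, in free energy (low modes after Grimme, 1 M) at ωB97M-V/def2-TZVP//B3LYP-D3(BJ)/def2-SVP in the gas phase.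

Where does the step lead? The path ends at a -61.5 kcal/mol reaction energy between the minima at the two ends of the path, in electronic energy at ωB97M-V/def2-TZVP//B3LYP-D3(BJ)/def2-SVP in the gas phase. The geometry level gives a -61.0 kcal/mol reaction energy between the minima at the two ends of the path, in electronic energy at B3LYP-D3(BJ)/def2-SVP in the gas phase. The two sides stand at a -66.2 kcal/mol reaction energy between the separate, relaxed molecules of the two sides, in electronic energy at ωB97M-V/def2-TZVP//B3LYP-D3(BJ)/def2-SVP in the gas phase. The blind forecast of -57.0 kcal/mol for the reaction energy in electronic energy between the separate, relaxed molecules of the two sides at ωB97M-V/def2-TZVP//B3LYP-D3(BJ)/def2-SVP in the gas phase proved 9.2 kcal/mol too high.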